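I have two bonds to make in `CCOC(=O)[C:4]#[N+:7][S-:1].C[C:5](C)=[CH:2]C=O>>CCOC(=O)[C:4]1=[N:7][S:1][C@@H:2](C=O)[C:5]1(C)C`: C4-C5 and S1-C2. Neither of them breaks anything outright. C5-C2 drops to a single bond. C4-N7 goes from a triple to a double bond as drawn. I check the neighbours next. S1 sits on N7, and N7 sits on C4, which carries the ester group. C5 carries two methyl groups, and C2 carries the aldehyde group.

The step drawn here, read from left to right, is a 1,3-dipolar cycloaddition of a nitrile sulfide to an alkene.

Now for the climb to the saddle point. How high is it? Which kind of energy do I quote, and from which zero do I count?

I fix a convention: the level is ωB97M-V/def2-TZVP//B3LYP-D3(BJ)/def2-SVP in the gas phase and the energies are given in electronic energy, unless something else is named; a barrier is counted from the separated molecules. The bare count comes to an 8.4 kcal/mol barrier in electronic energy above the separated molecules at ωB97M-V/def2-TZVP//B3LYP-D3(BJ)/def2-SVP in the gas phase.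

I move on one kind of energy at a time and keep the saddle point fixed. Zero-point energy is my next stop. Here I write down a 9.5 kcal/mol barrier in electronic energy with zero-point energy above the separated molecules at ωB97M-V/def2-TZVP//B3LYP-D3(BJ)/def2-SVP in the gas phase. Enthalpy is the stop after that. The calculation puts it at an 8.9 kcal/mol barrier in enthalpy above the separated molecules at ωB97M-V/def2-TZVP//B3LYP-D3(BJ)/def2-SVP in the gas phase. Free energy comes next, and I note a 22.8 kcal/mol barrier in free energy (harmonic, 1 atm) above the separated molecules at ωB97M-V/def2-TZVP//B3LYP-D3(BJ)/def2-SVP in the gas phase. I change the standard state and get a 20.9 kcal/mol barrier in free energy (harmonic, 1 M) above the separated molecules at ωB97M-V/def2-TZVP//B3LYP-D3(BJ)/def2-SVP in the gas phase.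

One more choice remains, the handling of soft vibrations. The treatment of low modes after Grimme gives each vibration an entropy between that of a harmonic oscillator and that of a free rotor, the softer the vibration the closer to the rotor, and it leaves zero-point energy and enthalpy harmonic. That treatment brings a 23.6 kcal/mol barrier in free energy (low modes after Grimme, 1 atm) above the separated molecules at ωB97M-V/def2-TZVP//B3LYP-D3(BJ)/def2-SVP in the gas phase. Its companion at the other standard state is a 21.7 kcal/mol barrier in free energy (low modes after Grimme, 1 M) above the separated molecules at ωB97M-V/def2-TZVP//B3LYP-D3(BJ)/def2-SVP in the gas phase.

Now the zero. Everything so far starts from the separated molecules. The two partners also meet on the way in, and that gives a second place to start. From there I count a 16.9 kcal/mol barrier in electronic energy above the complex of the two partners at ωB97M-V/def2-TZVP//B3LYP-D3(BJ)/def2-SVP in the gas phase. The same zero gives an 18.7 kcal/mol barrier in free energy (harmonic, 1 atm) above the complex of the two partners at ωB97M-V/def2-TZVP//B3LYP-D3(BJ)/def2-SVP in the gas phase.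

I also want the distance between the two zeros at the geometry level. Counted from the complex of the two partners the barrier in electronic energy at B3LYP-D3(BJ)/def2-SVP in the gas phase is 11.4 kcal/mol higher than counted from the separated molecules. The depth of the complex is no sharp number here: in a double-zeta basis close partners borrow each other's basis functions, and that lowers both the complex and the transition state by a few kcal/mol against the separated molecules.

Where does the step lead? The path ends with a reaction energy of -43.3 kcal/mol in electronic energy between the minima at the two ends of the path at ωB97M-V/def2-TZVP//B3LYP-D3(BJ)/def2-SVP in the gas phase. The geometry level reports a reaction energy of -29.2 kcal/mol in electronic energy between the minima at the two ends of the path at B3LYP-D3(BJ)/def2-SVP in the gas phase.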